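On seeing the structures, the forecaster thought of a dipolar cycloaddition of a three-atom unit across a carbon-carbon double bond. The drawn reaction is `Br[C:6]#[N+:7][O-:9].CC(=O)/[CH:3]=[CH:1]/N(C)C>>CC(=O)[C@H:3]1[O:9][N:7]=[C:6](Br)[C@@H:1]1N(C)C`. In it partner A is `[O-:9][N+:7]#[C:6]Br`, which bears C6, N7 and O9, and partner B is `CC(=O)/[CH:3]=[CH:1]/N(C)C`, which bears C1 and C3. Two new bonds appear in the product: C6-C1 forms and O9-C3 forms, so a five-membered ring closes that carries the bromine on C6, the dimethylamino group on C1 and the acetyl group on C3.

The forecaster reasoned that the dimethylamino group would push electron density toward C3 while the acetyl group would pull on it. It reasoned likewise that C6 should be the electrophilic end of the three-atom unit and O9 the nucleophilic end. The forecaster argued that the orientation seen in the product would pair these ends unfavourably, so that the two new bonds should form quite unequally. C6-C1 was therefore expected to be the short contact at the saddle point, and O9-C3 was expected to be the long one. For the barrier, the forecaster assumed that alkenes of this push-pull type would react with moderate effort, and that the bromine on C6 should help somewhat through induction. The forecaster judged that the distortion of both molecules would be modest. With one bond expected to be largely made and the other scarcely begun, it concluded that the saddle point should be central on the reaction coordinate.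

The geometry comes first. In the optimised saddle point the reacting atoms form a ring of five atoms, with the acetyl carbonyl group s-cis to the reacting double bond, and the path runs in one stage. The carbon-carbon contact appears with a C6-C1 distance of 2.18 Å at the transition state, against a C6-C1 distance of 1.53 Å at the product end of the path. On this contact, the blind forecast of 2.05 Å for C6-C1 at the transition state was 0.13 Å too short, which counts as a hit. The carbon-oxygen contact is found with an O9-C3 distance of 2.26 Å, and an O9-C3 distance of 1.44 Å at the product end of the path marks where it ends. The blind forecast of 2.65 Å for O9-C3 at the transition state was 0.39 Å too long.

The next question is how high the saddle point lies. A word on conventions is needed here: what follows is electronic energy at ωB97M-V/def2-TZVP on geometries from B3LYP-D3(BJ)/def2-SVP in the gas phase wherever nothing else is named, with each barrier counted from the complex of the two partners. The energy can be taken apart into the cost of bending each molecule and the return from their contact: the 23.9 kcal/mol of electronic energy to distort partner A, the 6.8 kcal/mol of electronic energy to distort partner B and the electronic interaction energy of -21.7 kcal/mol between them add up to the barrier of 9.0 kcal/mol in electronic energy above the separated molecules at B3LYP-D3(BJ)/def2-SVP in the gas phase. Counted from the complex, the calculation gives a barrier in electronic energy above the complex of the two partners at ωB97M-V/def2-TZVP//B3LYP-D3(BJ)/def2-SVP in the gas phase that comes to 20.8 kcal/mol. For the height, then, the blind forecast of 11.0 kcal/mol for the barrier in electronic energy above the complex of the two partners at ωB97M-V/def2-TZVP//B3LYP-D3(BJ)/def2-SVP in the gas phase was 9.8 kcal/mol too low. Beyond the saddle point the ring closes with a -39.1 kcal/mol reaction energy in electronic energy between the minima at the two ends of the path at ωB97M-V/def2-TZVP//B3LYP-D3(BJ)/def2-SVP in the gas phase.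

What remains is where along the path the saddle point sits, and that is read from bond orders; by bond order is meant the Wiberg bond order in the IAO basis, by charge the IAO charge, at B3LYP-D3(BJ)/def2-SVP. The two new contacts are described by C6-C1 with a bond order of 0.32 at the transition state and O9-C3 with a bond order of 0.24. Set against the product values, C6-C1 has covered 33% of the way to its product bond order, and O9-C3 has covered 26% of the way to its product bond order. The measure of evenness over all changing bonds is a synchronicity of 0.88 at the transition state, and on average the two forming bonds stand at 30% of their change in bond order at the transition state. As to the position on the reaction coordinate, the blind forecast that the transition state would be central does not hold: the transition state is early.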